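`FC(F)(F)[N+:5](=[O:1])[O-:8].FC(F)(F)[C:3]#[CH:9]`

Five atoms make the ring in which the bonds change at the saddle point: O1, N5, O8, C3 and C9. Let us put the two partners on the board. In `[O:1]=[N+:5]([O-:8])C(F)(F)F`, N5 carries O1, O8 and a trifluoromethyl group. In `[CH:9]#[C:3]C(F)(F)F`, C3 carries the other trifluoromethyl group and C9 carries the hydrogen. O1-C9 forms and O8-C3 forms in the same step. O1-N5 drops to a single bond. C9-C3 is drawn triple in the partner and double in `FC(F)(F)[C:3]1=[CH:9][O:1][N:5](C(F)(F)F)[O:8]1`, where N5 stays bonded to both oxygens.

The saddle point and the minima on both sides are optimised at B3LYP-D3(BJ)/def2-SVP, in the gas phase. Every other level we use today is a single point on those geometries. How far does the barrier differ from one level to the next? How high does it stand at each of them? And what does each level give for the reaction energy?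

Our convention for the board: the level is B3LYP-D3(BJ)/def2-SVP in the gas phase and the energies are given in electronic energy, unless something else is named; a barrier is counted from the separated molecules.

We take the shifts one level at a time. We begin with B3LYP/def2-SVP as the new level, and going from B3LYP-D3(BJ)/def2-SVP to B3LYP/def2-SVP//B3LYP-D3(BJ)/def2-SVP, in electronic energy in the gas phase, raises the barrier, counted from the separated molecules, by 4.8 kcal/mol. Now we change the basis set alone: going from B3LYP-D3(BJ)/def2-SVP to B3LYP-D3(BJ)/6-31G(d)//B3LYP-D3(BJ)/def2-SVP, in electronic energy in the gas phase, lowers the barrier, counted from the separated molecules, by 2.2 kcal/mol. The next line on the board is a new functional and a new basis set, and going from B3LYP-D3(BJ)/def2-SVP to PBE0-D3(BJ)/def2-TZVP//B3LYP-D3(BJ)/def2-SVP, in electronic energy in the gas phase, raises the barrier, counted from the separated molecules, by 3.2 kcal/mol. The last two levels form a pair. For the one, going from B3LYP-D3(BJ)/def2-SVP to ωB97X-D/6-311+G(d,p)//B3LYP-D3(BJ)/def2-SVP, in electronic energy in the gas phase, raises the barrier, counted from the separated molecules, by 6.7 kcal/mol. For the other, going from B3LYP-D3(BJ)/def2-SVP to ωB97X-D/def2-SVP//B3LYP-D3(BJ)/def2-SVP, in electronic energy in the gas phase, raises the barrier, counted from the separated molecules, by 4.3 kcal/mol.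

Now the barriers themselves, level by level, in the same order. With the saddle point and the minima on both sides kept as optimised at B3LYP-D3(BJ)/def2-SVP, the barrier in electronic energy above the separated molecules in the gas phase comes to 18.9 kcal/mol at B3LYP-D3(BJ)/def2-SVP, 23.6 kcal/mol at B3LYP/def2-SVP, 16.7 kcal/mol at B3LYP-D3(BJ)/6-31G(d), 22.0 kcal/mol at PBE0-D3(BJ)/def2-TZVP, 25.6 kcal/mol at ωB97X-D/6-311+G(d,p) and 23.2 kcal/mol at ωB97X-D/def2-SVP.

We turn to the step as a whole, from the two partners to `FC(F)(F)C1=CON(C(F)(F)F)O1`. The geometry's own level gives a reaction energy of -30.7 kcal/mol in electronic energy between the separate, relaxed molecules of the two sides at B3LYP-D3(BJ)/def2-SVP in the gas phase. Beside it we write a reaction energy of -26.2 kcal/mol in electronic energy between the separate, relaxed molecules of the two sides at B3LYP/def2-SVP//B3LYP-D3(BJ)/def2-SVP in the gas phase. The next line carries a reaction energy of -34.3 kcal/mol in electronic energy between the separate, relaxed molecules of the two sides at B3LYP-D3(BJ)/6-31G(d)//B3LYP-D3(BJ)/def2-SVP in the gas phase. Then comes a reaction energy of -32.3 kcal/mol in electronic energy between the separate, relaxed molecules of the two sides at PBE0-D3(BJ)/def2-TZVP//B3LYP-D3(BJ)/def2-SVP in the gas phase. The pair at the end of the board carries a reaction energy of -29.1 kcal/mol in electronic energy between the separate, relaxed molecules of the two sides at ωB97X-D/6-311+G(d,p)//B3LYP-D3(BJ)/def2-SVP in the gas phase and a reaction energy of -33.2 kcal/mol in electronic energy between the separate, relaxed molecules of the two sides at ωB97X-D/def2-SVP//B3LYP-D3(BJ)/def2-SVP in the gas phase.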